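The forecaster could see the drawn structures and the bonds that change, and it could see no number from the calculation. What stood on the page was `COc1cccc[n:2]1.C#C[CH2:3][Br:4]>>C#C[CH2:3][n+:2]1ccccc1OC.[Br-:4]`. The step drawn here, read from left to right, is a Menshutkin-type alkylation of an azine at nitrogen by an alkyl halide. Partner A is `COc1cccc[n:2]1`, which bears N2, and partner B is `C#C[CH2:3][Br:4]`, which bears C3 and Br4.

In partner A the nitrogen N2 sits in a six-membered ring, and the ring carbon next to it bears a methoxy group. In partner B, C3 carries the bromine Br4 on one side and the carbon-carbon triple bond on the other. N2-C3 forms and C3-Br4 breaks. The ring nitrogen ends up with a formal positive charge, and the bromine leaves as bromide.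

From these structures the forecaster reasoned that the methoxy group next to N2 would make the in-line approach to C3 less favourable. It thought that C3 would still be a fairly reactive target with the triple bond beside it. Bromide should be a good leaving group. The forecaster judged these effects against each other and guessed a figure for the barrier above the complex. The forecaster argued that charges would have to be well separated before any stabilisation came, and that the transition state would be late. It also guessed a length for N2-C3 and another for C3-Br4 at that point.

Now to the calculation, where the path runs in one stage. The path opens with C3-Br4 measuring 2.00 Å at the reactant end of the path. The top of the path has N2-C3 measuring 2.21 Å at the transition state. On that bond, the forecast of 2.05 Å for N2-C3 is 0.16 Å shorter than the calculated value. The same point has C3-Br4 measuring 2.51 Å. The forecast of 2.50 Å for C3-Br4 is 0.01 Å shorter than the calculated value and counts as a hit. The other end of the path has N2-C3 measuring 1.49 Å at the product end of the path.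

Lengths alone leave open how far each bond has come, and the next measure needs a definition: by bond order is meant the Wiberg bond order in the IAO basis, by charge the IAO charge, at B3LYP-D3(BJ)/ma-def2-SVP (with p functions on hydrogen). The top of the path has N2-C3 with a bond order of 0.28 at the transition state and C3-Br4 with a bond order of 0.46. Put as progress, N2-C3 stands at 30% of its change in bond order, and C3-Br4 stands at 52% of its change in bond order. The two forming and breaking bonds have made 41% of their change in bond order on average. C3-Br4 is further along than N2-C3 at the transition state, with a synchronicity of 0.73 at the transition state. The blind forecast that the transition state would be late does not hold: the transition state is central.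

Charges are the next thing a chemist would look at. For the bromine, the path opens with Br4 with a charge of -0.10 e at the reactant end of the path, and the top has Br4 with a charge of -0.59 e at the transition state. Across the two molecules, partner A has given up 0.27 e of charge at the transition state, and partner B has taken up 0.27 e of charge at the transition state.

The orbitals of the two partners come after that. Partner A brings the HOMO of partner A at -6.8 eV at B3LYP-D3(BJ)/ma-def2-SVP (with p functions on hydrogen), and partner B brings the LUMO of partner B at -1.5 eV at B3LYP-D3(BJ)/ma-def2-SVP (with p functions on hydrogen). Of the two possible pairings, the gap from the HOMO of partner B to the LUMO of partner A at B3LYP-D3(BJ)/ma-def2-SVP (with p functions on hydrogen), 6.7 eV, is larger than the gap from the HOMO of partner A to the LUMO of partner B at B3LYP-D3(BJ)/ma-def2-SVP (with p functions on hydrogen), 5.3 eV.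

That leaves the energies. For these, the level is B3LYP-D3(BJ)/def2-TZVP//B3LYP-D3(BJ)/ma-def2-SVP (with p functions on hydrogen) in a conductor-like polarizable continuum model of acetonitrile and the energies are given in enthalpy, unless something else is named; a barrier is counted from the complex of the two partners; the geometries were optimised in that medium too. The cost of reshaping the two molecules is the first item, and the electronic distortion energy of partner A at B3LYP-D3(BJ)/ma-def2-SVP (with p functions on hydrogen) in a conductor-like polarizable continuum model of acetonitrile, 1.4 kcal/mol, is smaller than that of partner B, 17.3 kcal/mol. The contact between them brings an electronic interaction energy of -8.1 kcal/mol between the two distorted partners at the transition state at B3LYP-D3(BJ)/ma-def2-SVP (with p functions on hydrogen) in a conductor-like polarizable continuum model of acetonitrile. The step as a whole has a reaction energy in enthalpy between the minima at the two ends of the path at B3LYP-D3(BJ)/def2-TZVP//B3LYP-D3(BJ)/ma-def2-SVP (with p functions on hydrogen) in a conductor-like polarizable continuum model of acetonitrile that comes to -14.6 kcal/mol. One figure for the climb is a 10.7 kcal/mol barrier in electronic energy above the separated molecules at B3LYP-D3(BJ)/ma-def2-SVP (with p functions on hydrogen) in a conductor-like polarizable continuum model of acetonitrile. Last comes a 13.9 kcal/mol barrier in enthalpy above the complex of the two partners at B3LYP-D3(BJ)/def2-TZVP//B3LYP-D3(BJ)/ma-def2-SVP (with p functions on hydrogen) in a conductor-like polarizable continuum model of acetonitrile. The blind forecast of 22.0 kcal/mol for the barrier in enthalpy above the complex of the two partners at B3LYP-D3(BJ)/def2-TZVP//B3LYP-D3(BJ)/ma-def2-SVP (with p functions on hydrogen) in a conductor-like polarizable continuum model of acetonitrile lies 8.1 kcal/mol over the calculated value.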